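What happens to the barrier and the transition state of this cycloaddition if the methyl group on the diazo carbon is replaced by an acetyl group?

Start with the drawing, `C[CH:6]=[N+:8]=[N-:3].COC(=O)C[C:1]#[CH:7]>>COC(=O)C[C:1]1=[CH:7][N:3]=[N:8][C@@H:6]1C`. Here C6 is the diazo carbon, and the methyl group sits directly on it. In the other member, `CC(=O)[CH:6]=[N+:8]=[N-:3]`, an acetyl group stands on that same atom. The change therefore sits on a reacting atom. C6-C1 forms, N3-C7 forms at the other end of the dipole, and a ring of five atoms closes. The partner, `C#CCC(=O)OC`, is the same in both members, and a methylene group separates its triple bond from the ester group.

What could one say from these structures alone? The forecaster reasoned that the saturated tether would leave the triple bond neutral. The forecaster argued that the faster reaction should be that of the more nucleophilic diazo compound. It expected the methyl group to raise the filled orbital on the diazo carbon. The forecaster thought the acetyl group would pull electron density off that carbon and lower this orbital, and that the alkyne would offer no compensation. The forecaster concluded that the methyl member would have the clearly lower barrier, with a gap typical of swapping a donor for a conjugating acceptor at the nucleophilic end of a dipole.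

Energies are given in electronic energy at ωB97M-V/def2-TZVP//B3LYP-D3(BJ)/def2-SVP in the gas phase and a barrier is counted from the separated molecules, unless something else is named. The blind forecast that the methyl member would have the lower barrier holds: the barrier in electronic energy above the separated molecules at ωB97M-V/def2-TZVP//B3LYP-D3(BJ)/def2-SVP in the gas phase for the acetyl member, 15.9 kcal/mol, is higher than that for the methyl member, 13.1 kcal/mol. On the size of the gap, the blind forecast of 5.0 kcal/mol for the gap by which the methyl member would lie below the other, both barriers taken in electronic energy above the separated molecules at ωB97M-V/def2-TZVP//B3LYP-D3(BJ)/def2-SVP in the gas phase, came out 2.2 kcal/mol too large. In the calculation, the barrier in electronic energy above the separated molecules at ωB97M-V/def2-TZVP//B3LYP-D3(BJ)/def2-SVP in the gas phase of the acetyl member lies 2.8 kcal/mol above that of the methyl member.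

Now look at the transition state of each member. The group stands on C6. The next bond to ask about is C6-C1. In the optimised structures, C6-C1 at the transition state of the acetyl member, 2.25 Å, is shorter than that bond at the transition state of the methyl member, 2.29 Å. Then take the other new bond, at the nitrogen end. N3-C7 at the transition state of the methyl member, 2.31 Å, is longer than that bond at the transition state of the acetyl member, 2.20 Å.

The bond orders are of Wiberg's kind, in the IAO basis, at B3LYP-D3(BJ)/def2-SVP. For the progress of the two bonds, the mean share of their change in bond order that the two forming bonds have made at the transition state of the methyl member, 26%, and that at the transition state of the acetyl member, 28%, are about the same. The transition state is early in both members. Within the acetyl member, at the transition state of the acetyl member, C6-C1 and N3-C7 are about equally far along. On how evenly the two bonds change, the synchronicity at the transition state of the methyl member, 0.89, is smaller than that at the transition state of the acetyl member, 0.98.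

The step ends in the rings `COC(=O)CC1=CN=N[C@@H]1C` and `COC(=O)CC1=CN=N[C@H]1C(C)=O`. Computed for the whole step, the reaction energy in electronic energy between the separate, relaxed molecules of the two sides at ωB97M-V/def2-TZVP//B3LYP-D3(BJ)/def2-SVP in the gas phase for the acetyl member, -53.1 kcal/mol, is higher than that for the methyl member, -60.9 kcal/mol.

Which way does the N3-C7 distance go with the barrier in this pair?

In this pair the lower barrier in electronic energy above the separated molecules at ωB97M-V/def2-TZVP//B3LYP-D3(BJ)/def2-SVP in the gas phase goes with the longer N3-C7 distance at the transition state.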